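`N#C[C@@H:8]1[C:9](=O)[CH:6]=[C:1]1OC(F)(F)F`

As drawn, C8 carries the cyano group and one hydrogen, and C1 carries the trifluoromethoxy group through its oxygen atom. C9 carries the carbonyl oxygen, and C6 carries one hydrogen. The reactant `N#C[C@@H]1C(=O)C=C1OC(F)(F)F` is a four-membered carbocycle with one ketone and one ring double bond. Its labelled form, `N#C[C@@H:8]1[C:9](=O)[CH:6]=[C:1]1OC(F)(F)F`, shows the ring running from C1 to C6, on to C9, on to C8 and back to C1. The ring double bond lies between C1 and C6. C8 is the one saturated ring carbon and a stereocentre, and it stands between the carbonyl carbon C9 and the substituted alkene carbon C1. The cyano group therefore sits directly next to the carbonyl carbon, and the trifluoromethoxy group sits on the alkene carbon bonded to C8.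

The whole change is written `N#C[C@@H:8]1[C:9](=O)[CH:6]=[C:1]1OC(F)(F)F>>N#C/[CH:8]=[C:1](/OC(F)(F)F)[CH:6]=[C:9]=O`. The ring opens: C9-C8 breaks, C9-C6 rises to a double bond, C1-C8 rises to a double bond, and C6-C1 drops to a single bond. The product `N#C/[CH:8]=[C:1](\[CH:6]=[C:9]=O)OC(F)(F)F` is an isomer of the reactant and holds no ring. Its carbon chain runs from the cyano group through C8, C1 and C6 to C9. The carbonyl oxygen stays on C9, which is now a cumulated centre between C6 and that oxygen. The cyano group and its hydrogen stay on C8, now the end of the alkene unit and no longer a stereocentre. The trifluoromethoxy group stays on C1, inside the chain, and C6 keeps its hydrogen. As drawn, the cyano group stands trans to the trifluoromethoxy group across the alkene unit and cis to C6.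

35 reactions that we have computed ourselves make up a card of this reaction's class: each, as drawn, an electrocyclic ring opening of a cyclobutenone to a vinylketene, each with a path that joins its two ends; all of them have a group bound through O, N, S or Se as their varied group, and have 12 to 16 non-hydrogen atoms in all. A barrier counts from the minimum at the reactant end of the path; all energies are electronic, at ωB97M-V/def2-TZVP//B3LYP-D3(BJ)/def2-SVP in the gas phase. On the card the middle eight tenths of the barriers run from 22.3 kcal/mol to 35.6 kcal/mol, around a median of 28.8 kcal/mol. Tried on its own members, each left out in turn, the median of the others misses the calculated barrier by 4.4 kcal/mol on the mean; 31% of these estimates lie within two kcal/mol. Left out in its turn, this reaction is given 29.0 kcal/mol. Its calculated barrier is 21.4 kcal/mol. That lies under the lower end of the span of the card's middle eight tenths. The estimate came out 7.6 kcal/mol too high, a miss larger than the card's mean error of 4.4 kcal/mol. At the saddle point, for C9-C8 the card's middle eight tenths run from 2.11 Å to 2.20 Å, the card's estimate is 2.15 Å, the calculated length 2.16 Å. Judged by how far the bond changes have come, the transition state is central.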